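What can be read off before any calculation? The step as drawn is `C1(CC[N:5](C/C(=C/S(=O)(c2ccccc2)=O)CO)CC1)CN=C=S.C(=C)[CH2:1][Br:7]>>C=C[CH2:1][N@+:5]1(C/C(=C/S(=O)(=O)c2ccccc2)CO)CC[C@H](CN=C=S)CC1.[Br-:7]`. N5 sits in a six-membered ring and bears three carbons: two ring carbons and a side-chain methylene. That methylene is joined to an alkene carbon carrying a hydroxymethyl group, and the other alkene carbon carries the phenyl sulfonyl group. C1 is a methylene carbon bearing Br7 and a vinyl group. Which bonds must change? N5-C1 forms and C1-Br7 breaks. In the product N5 bears four carbons and a positive charge, and bromide is an anion. The step is an SN2 attack on an alkyl halide by a tertiary amine.

What could be inferred from this alone? The forecaster reasoned that two neutral partners would become an ion pair, with only the attraction within that pair to offset the charge separation. It reasoned that the neighbouring double bond should stabilise the transition state and that bromide should be a good leaving group. The forecaster argued that the substituents on N5 should make approach to C1 harder and that the nearby vinyl sulfone should slightly reduce the nitrogen's nucleophilicity. The forecaster thought that the hydroxyl group might lean toward the departing bromide, but that this help would be limited. The forecaster judged that these opposing effects would fix the barrier height. It concluded that C1-Br7 should be stretched well beyond a normal length at the transition state, and that N5-C1 should be clearly longer than a finished bond.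

Those claims need references. For the bond that breaks, the calculation returns C1-Br7 of length 1.96 Å at the path's start. For the bond that forms, the reference is N5-C1 measuring 1.52 Å at the path's product end. Between these pictures come N5-C1 at 1.99 Å and C1-Br7 at 2.59 Å at the transition state. Concerning N5-C1, the guess of 2.15 Å for N5-C1 lay 0.16 Å too long. The guess of 2.50 Å for C1-Br7 proved 0.09 Å too short.

Do lengths alone describe the bonding? GFN2-xTB provided the Wiberg bond orders and the charges. The saddle point carries an N5-C1 bond order of 0.36 in the transition structure and a C1-Br7 bond order of 0.43. What line do the three reacting atoms make? The computed structure has an angle N5-C1-Br7 of 163° in the transition state. And which partner gives electrons? The substrate has given up charge at the saddle point, and the allyl bromide has taken up charge at the saddle point.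

How high is the saddle point? The source of the geometries and energies is the neural network potential OrbMol v2. The measure is gas-phase electronic energy, from the complex of both partners, except where stated. The climb comes out as a 33.3 kcal/mol barrier. The blind guess of 17.0 kcal/mol for the barrier was 16.3 kcal/mol too low. One starting conformer stands behind the barrier. The potential approximates ωB97M-V with def2-TZVPD.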